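Two computed reactions are set side by side in this section: `C=[CH:13][C:6](O)=[N+:12]=[C-:2]C>>C=[C:13]=[C:6](O)/[N:12]=[CH:2]/C` and `[H]/[N:15]=[C:10](/C)N.[OH:8][CH:3]=[CH2:5]>>C[C:10](N)([NH2:15])[CH2:5][CH:3]=[O:8]`. They are called the first reaction and the second reaction, in the order of the drawings. They share no molecule, and the drawings part ways in many respects. What can be compared is how each barrier is told in five kinds of energy.

The first reaction starts from one molecule, `C=[CH:13][C:6](O)=[N+:12]=[C-:2]C`. Its chain opens with a terminal methylene group doubly bonded to C13, and C13 carries the hydrogen H13. C13 is joined by a single bond to C6, which bears a hydroxyl group. C6 is doubly bonded to N12, and N12 in turn is doubly bonded to C2. N12 is drawn with a formal positive charge and C2 with a formal negative one, and C2 also carries a methyl group. The hydrogen changes its place: C13-H13 breaks and C2-H13 forms. The skeleton adjusts around this shift. C6-C13 rises to a double bond, and C6-N12 drops to a single bond. The product is `C=[C:13]=[C:6](O)/[N:12]=[CH:2]/C`. In it C13 holds two double bonds, one to the terminal methylene carbon and one to C6, an allene unit that the reactant did not have. N12 is now a neutral imine nitrogen, doubly bonded to C2, and C2 holds both the methyl group and the former H13. The formal charges of the reactant are gone, and the hydroxyl group is still on C6. Nothing is added or released: one molecule goes in and one comes out. How high is the barrier to this hydrogen shift, and what does it become from one kind of energy to the next?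

All barriers here stand at ωB97M-V/def2-TZVP on geometries from B3LYP-D3(BJ)/def2-SVP in the gas phase; the first reaction's barriers are counted from the minimum at the reactant end of the path, the second's from the separated molecules. The frequencies at B3LYP-D3(BJ)/def2-SVP give the zero-point and thermal terms; the temperature is 298.15 K. From electronic energy to free energy, the first reaction's barrier in kcal/mol reads 29.0, 26.4 (zero-point energy added), 25.8 (enthalpy), 27.3 (free energy, harmonic, 1 atm), 27.0 (free energy, low modes after Grimme, 1 M).

The second reaction brings two molecules together, `[H]/[N:15]=[C:10](/C)N` and `[OH:8][CH:3]=[CH2:5]`. In the amidine, C10 bears a methyl group and an amino group and is doubly bonded to N15, which carries one hydrogen of its own. The other partner is an enol: O8 holds the hydrogen H8 and sits on C3, and C3 is doubly bonded to the methylene carbon C5. Two bonds form, C10-C5 as a new bond between the partners and N15-H8 as a new bond to hydrogen. One bond, O8-H8, breaks. Three bonds between heavy atoms change their drawn order in the same step. C5-C3 drops to a single bond, C3-O8 rises to a double bond, and C10-N15 drops to a single bond. At the transition state the reacting atoms form a ring of six atoms: C10, C5, C3, O8, H8 and N15. The product, `C[C:10](N)([NH2:15])[CH2:5][CH:3]=[O:8]`, is one molecule. C3 and O8 make up an aldehyde group, C5 is a methylene link, and C10 is a saturated carbon with a methyl group and two amino groups, one of them N15 with the former H8 on it. The enol and the carbon-nitrogen double bond of the start are both gone. What does the barrier to this addition look like in the same five kinds of energy?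

From electronic energy to free energy, the second reaction's barrier in kcal/mol reads 15.4, 16.4 (zero-point energy added), 15.5 (enthalpy), 28.7 (free energy, harmonic, 1 atm), 27.0 (free energy, low modes after Grimme, 1 M).

Read off the drawings, the two reactions have some features in common. Each starting material has a hydroxyl group on an unsaturated carbon and a carbon-nitrogen double bond, each moves one hydrogen from one atom to another, and each ends as one molecule. They also part in several ways. In the first reaction the hydrogen travels from carbon to carbon, the hydroxyl group is kept, formal charges vanish, and no new bond between heavy atoms appears. In the second reaction the hydrogen travels from oxygen to nitrogen, the hydroxyl group ends as a carbonyl group, no formal charge is drawn anywhere, and a carbon-carbon bond is made.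

On the points that this comparison looks at, two molecules go into the second reaction, one into the first reaction; in both a hydrogen is among the atoms whose bonds form or break. What does the zero-point energy do to each barrier? In the calculation, adding zero-point energy moves the first reaction's barrier by -2.6 kcal/mol and the second reaction's by +1.0 kcal/mol: the first reaction's step is the lower by 3.6 kcal/mol. Which step along each series is the largest? Within the two series, the largest single step in size is zero-point energy in the first reaction, -2.6 kcal/mol, and the entropy term in the second, +13.2 kcal/mol. How do the two compare on the way from enthalpy to free energy? From enthalpy to free energy (harmonic, 1 atm) the second reaction's barrier shifts by +13.2 kcal/mol and the first reaction's by +1.5 kcal/mol; 11.7 kcal/mol lies between the two steps, and the higher one is the second reaction's. The final entry of each series refers to another standard state. Moving the standard state from 1 atm to 1 M lowers the free-energy barrier by 1.9 kcal/mol at 298.15 K (RT ln 24.46) where two molecules become one saddle point, as in the second reaction, and leaves it as it is where one species goes in, as in the first reaction. Where does this leave the two barriers relative to each other? In electronic energy the first reaction's barrier is the higher by 13.6 kcal/mol; in free energy (low modes after Grimme, 1 M) the two are equal: the gap has closed. Is this case alone among pairs of its kind? The step from enthalpy to free energy is the higher for the reaction from two molecules, as in 100 of 100 pairs of this kind. Two molecules that move and turn freely become one structure at the saddle point; motions of whole molecules become vibrations, entropy is lost, and at 298.15 K that loss raises the free-energy barrier.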